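How high is the barrier for `FC(F)(F)[C:3]([CH:8]=[CH2:1])=[CH2:5].C[C:4](C)=[CH:2][N+](=O)[O-]>>C[C:4]1(C)[CH2:5][C:3](C(F)(F)F)=[CH:8][CH2:1][C@H:2]1[N+](=O)[O-]`, and what does its transition state look like?

On first sight of these structures the forecaster judged the electronics mismatched. As drawn, from left to right, this step is a Diels-Alder reaction. Partner A is `[CH2:1]=[CH:8][C:3](=[CH2:5])C(F)(F)F`, which bears C1, C3, C5 and C8, and partner B is `C[C:4](C)=[CH:2][N+](=O)[O-]`, which bears C2 and C4. Read the drawing with me: C3 carries the trifluoromethyl group, C2 carries the nitro group, and C4 carries two methyl groups. In the product C1-C2 and C5-C4 are the two new bonds, and a ring of six atoms closes. C1-C8 and C3-C5 drop to single bonds, C8-C3 rises to a double bond, and C2-C4 drops to a single bond.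

Now back to that first thought. The forecaster reasoned that the nitro group would normally help, but that the trifluoromethyl group would drain electron density from partner A. It reasoned that the stabilising orbital interaction would be weaker for that. It argued that bonding at C4 would create a quaternary centre and would push against the two methyl groups there. The forecaster concluded that both effects would raise the barrier.

The two new bonds came next in its thinking. The forecaster reasoned that the nitro group would ordinarily make C4 bond first. It argued that the two methyl groups would override this and keep C5 away. The forecaster expected the less hindered end C1 to close on C2. C1-C2 should then be the shorter forming bond, and C5-C4 should be the longer one. The forecaster concluded that the transition state would be central overall, with one bond well advanced and the other still open.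

Now let us turn to the calculation and take the height of the climb to begin with. One convention comes before any energy: the level is ωB97M-V/def2-TZVP//B3LYP-D3(BJ)/def2-SVP in the gas phase, the energies are given in electronic energy and a barrier is counted from the separated molecules, unless something else is named. The transition state computed for this step is the endo one. On the geometries optimised at B3LYP-D3(BJ)/def2-SVP, the saddle point's and those of the minima on both sides, the barrier in electronic energy above the separated molecules in the gas phase comes to 13.7 kcal/mol at B3LYP-D3(BJ)/def2-SVP, 17.8 kcal/mol at M06-2X/6-311+G(d,p), 16.2 kcal/mol at PBE0-D3(BJ)/def2-TZVP, 22.1 kcal/mol at ωB97X-D/def2-TZVP and 20.6 kcal/mol at ωB97M-V/def2-TZVP. The blind forecast of 24.0 kcal/mol for the barrier in electronic energy above the separated molecules at ωB97M-V/def2-TZVP//B3LYP-D3(BJ)/def2-SVP in the gas phase came out 3.4 kcal/mol too high.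

For the step as a whole, the calculation has a reaction energy that comes to -51.0 kcal/mol in electronic energy between the separate, relaxed molecules of the two sides at ωB97M-V/def2-TZVP//B3LYP-D3(BJ)/def2-SVP in the gas phase. What about the surrounding medium? Going from the gas phase to the SMD (solvation model based on density) continuum model of acetonitrile at B3LYP-D3(BJ)/def2-SVP, in electronic energy, moves the barrier, counted from the separated molecules, by 0.6 kcal/mol: the two values count as about the same. Going from the gas phase to the SMD (solvation model based on density) continuum model of toluene at B3LYP-D3(BJ)/def2-SVP, in electronic energy, moves the barrier, counted from the separated molecules, by 0.5 kcal/mol: the two values count as about the same.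

Let us walk up to the top of the climb and look at the geometry there. The saddle point carries a single imaginary frequency of 483i cm-1. Along the path the bonds change in one stage. Take the new bond at C2 now: the optimised structure has C1-C2 at 2.29 Å at the transition state. The forecast of 2.12 Å for C1-C2 came out 0.17 Å too short. The new bond at C4 stands in the same structure with C5-C4 at 2.21 Å. The forecast of 2.52 Å for C5-C4 came out 0.31 Å too long. Set side by side, C1-C2 at the transition state, 2.29 Å, is longer than C5-C4, 2.21 Å. In the motion across the saddle, C1-C2 makes up 46% of the stretching of the two forming bonds in the imaginary mode, and C5-C4 makes up 54% of the stretching of the two forming bonds in the imaginary mode.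

Distances alone leave open how far the bonding has come. For that question, bond orders are Wiberg bond orders in the IAO basis and charges are IAO charges, at B3LYP-D3(BJ)/def2-SVP. The bond order of C1-C2 at the transition state, 0.32, and that of C5-C4, 0.36, are about the same. Inside partner A the calculation has a C1-C8 bond order of 1.54 at the transition state, a C3-C5 bond order of 1.48 and a C8-C3 bond order of 1.32. Partner B shows a C2-C4 bond order of 1.41. Against their full change, C1-C2 stands at 32% of its change in bond order, and C5-C4 stands at 37% of its change in bond order. The two forming bonds have made 34% of their change in bond order on average. The two new bonds also share a synchronicity of 0.93 at the transition state. The blind forecast that the transition state would be central does not hold: the transition state is early.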